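What number is "the barrier" of the step `CC(=O)/[CH:4]=[CH:1]/[CH2:7][Si:8](F)(F)F>>CC(=O)[C@@H:4]([CH:1]=[CH2:7])[Si:8](F)(F)F`? In the reactant, C4 bears the carbonyl group and is doubly bonded to C1; C1 is joined to C7, and C7 carries Si8, which holds three fluorine atoms. In the product, Si8 stands on C4, beside the carbonyl group, and C7 is a methylene end. Si8-C4 forms and Si8-C7 breaks. C7-C1 rises to a double bond, and C1-C4 drops to a single bond. The step drawn here, read from left to right, is a 1,3-silyl shift of an allylsilane. How high is the saddle point of this shift? Which values appear when the kind of energy changes? From which point is the count made?

The setting, unless another is named: electronic energy, ωB97M-V/def2-TZVP//B3LYP-D3(BJ)/def2-SVP, the gas phase, with a barrier measured from the reactant at its lowest located minimum. The saddle point of the step carries a barrier of 42.2 kcal/mol at ωB97M-V/def2-TZVP//B3LYP-D3(BJ)/def2-SVP in the gas phase, in electronic energy, above the reactant at its lowest located minimum. The kinds of energy now go one by one, beginning from this bare electronic value. Zero-point energy is the next term, and with it the step has a barrier of 41.5 kcal/mol at ωB97M-V/def2-TZVP//B3LYP-D3(BJ)/def2-SVP in the gas phase, in electronic energy with zero-point energy, above the reactant at its lowest located minimum. Enthalpy comes next and brings a barrier of 40.9 kcal/mol at ωB97M-V/def2-TZVP//B3LYP-D3(BJ)/def2-SVP in the gas phase, in enthalpy, above the reactant at its lowest located minimum.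

The free energy of activation is the difference in Gibbs free energy between the transition state and the reactant.

In its harmonic form, the free energy yields a barrier of 43.8 kcal/mol at ωB97M-V/def2-TZVP//B3LYP-D3(BJ)/def2-SVP in the gas phase, in free energy (harmonic, 1 atm), above the reactant at its lowest located minimum. Turning to the other standard state, the harmonic treatment yields a barrier of 43.8 kcal/mol at ωB97M-V/def2-TZVP//B3LYP-D3(BJ)/def2-SVP in the gas phase, in free energy (harmonic, 1 M), above the reactant at its lowest located minimum. The treatment of the low modes is the next choice, and it brings a barrier of 42.9 kcal/mol at ωB97M-V/def2-TZVP//B3LYP-D3(BJ)/def2-SVP in the gas phase, in free energy (low modes after Grimme, 1 atm), above the reactant at its lowest located minimum. With the other standard state, that treatment stands at a barrier of 42.9 kcal/mol at ωB97M-V/def2-TZVP//B3LYP-D3(BJ)/def2-SVP in the gas phase, in free energy (low modes after Grimme, 1 M), above the reactant at its lowest located minimum.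

From where is all this counted? The step involves one molecule, and no second partner enters the count. Every value so far starts from the reactant at its lowest located minimum. The minimum at the reactant end of the path is a starting point of its own, and from there the calculation has a barrier of 42.2 kcal/mol at ωB97M-V/def2-TZVP//B3LYP-D3(BJ)/def2-SVP in the gas phase, in electronic energy, above the minimum at the reactant end of the path.

Where does the step lead? The path has a 3.7 kcal/mol reaction energy at B3LYP-D3(BJ)/def2-SVP in the gas phase, in electronic energy, between the minima at the two ends of the path. The calculation also finds a 4.1 kcal/mol reaction energy at ωB97M-V/def2-TZVP//B3LYP-D3(BJ)/def2-SVP in the gas phase, in electronic energy, between the minima at the two ends of the path.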